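`COC(=O)[C:1](C#N)=[N+:6]=[N-:8].CO[CH:7]=[CH2:4]>>COC(=O)[C@@:1]1(C#N)[N:6]=[N:8][CH2:4][C@@H:7]1OC`

As drawn, a diazo compound whose carbon carries a methyl ester and a cyano group meets methyl vinyl ether. Two bonds form, C1-C7 and N8-C4, and a five-membered ring with a nitrogen-nitrogen double bond closes. The vinyl double bond of the ether and the C1-N6 double bond of the diazo group are drawn single in the product.

For the starting point of the computed path, the reactant end of the path is one complex in which the two partners lie side by side.

Reactant end of the path, transition state, product end: in that order, the Wiberg orders (IAO basis, at B3LYP-D3(BJ)/def2-SVP) of the bonds that change: C1-C7 0.00, 0.26, 0.92; N8-C4 0.00, 0.49, 1.00; C1-N6 1.28, 1.10, 0.90; C7-C4 1.86, 1.39, 0.97; N6-N8 2.46, 2.24, 1.99.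

N8 is the terminal nitrogen of the diazo group and C4 the methylene end of the vinyl ether; C1 is the diazo carbon and C7 the vinyl carbon that bears the methoxy group. For these two contacts the calculation finds that of the bonds that form or break, N8-C4, which forms, has come furthest at the transition state, 49% of its change in bond order, and C1-C7, which forms, least, 28%.

N8-C4 makes up 58% of the stretching of the two forming bonds in the transition state's imaginary mode (422i cm-1): the largest share.

In e, and once more in the order reactant end of the path, transition state, product end, the labelled atoms bear these IAO charges, at B3LYP-D3(BJ)/def2-SVP: C1 -0.14, -0.12, -0.02; N6 0.26, 0.08, -0.10; N8 -0.02, -0.02, -0.07; C7 0.08, 0.10, 0.09; C4 -0.38, -0.31, -0.18.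

N6 is the central nitrogen of the diazo group, drawn with a formal positive charge between C1 and N8 and drawn neutral in the ring. In the computed charges, among the labelled atoms N6 has become more negative by 0.18 e on the way to the transition state, more than any other.

The larger part of the shift in charge on the labelled atoms takes place after the transition state.

The Wiberg orders of an atom's own changing bonds, summed at the reactant end of the path, then at the transition state, then at the product end: N6 (C1-N6 and N6-N8): 3.74, 3.34, 2.89, with a value at the transition state that is neither its lowest nor its highest by as much as 0.10.

The transition state holds the reacting atoms in a ring of five atoms, with the ester carbonyl group s-trans to the C1-N6 bond, and reaching it from the diazo compound and the vinyl ether costs a 22.2 kcal/mol barrier in electronic energy above the separated molecules at ωB97M-V/def2-TZVP//B3LYP-D3(BJ)/def2-SVP in the gas phase.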